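`COC(=O)[C:5](C#N)=[N+:7]=[N-:2].CC[C:6]#[CH:9]`

Which bonds have to be made, and which have to change, among C5, N7, N2, C6 and C9 in `COC(=O)[C:5](C#N)=[N+:7]=[N-:2].CC[C:6]#[CH:9]>>CC[C:6]1=[CH:9][N:2]=[N:7][C@:5]1(C#N)C(=O)OC`?

As drawn, from left to right, this step is a 1,3-dipolar cycloaddition of a diazo compound to an alkyne.

What are the two molecules? The diazo compound `COC(=O)[C:5](C#N)=[N+:7]=[N-:2]` has its diazo unit on C5: C5 is double-bonded to N7, and N7 is double-bonded to the terminal nitrogen N2, with a formal plus charge on N7 and a formal minus charge on N2. C5 bears no hydrogen. Its two other bonds lead to a cyano group and to the carbonyl carbon of a methyl ester group. The alkyne `[CH:9]#[C:6]CC` has its triple bond C6-C9 at the end of the chain: C9 bears a hydrogen, and C6 bears an ethyl group.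

Which atoms join? Two bonds form, C5-C6 and N2-C9. The carbon of the diazo unit joins the alkyne carbon with the ethyl group, and the terminal nitrogen joins the alkyne carbon with the hydrogen. In the calculation, the reacting atoms form a ring of five atoms at the saddle point.

What becomes of the bonds already present? C5-N7 drops to a single bond, and C6-C9 drops to a double bond. N7-N2 is drawn as a double bond on both sides of the arrow. No bond breaks, and no atom leaves.

What is new in `CC[C:6]1=[CH:9][N:2]=[N:7][C@:5]1(C#N)C(=O)OC`? The two new bonds close a ring of five atoms, and the formal charges are gone. C5 now bears four single bonds, to N7, C6, the cyano group and the ester group, and it is drawn with one configuration.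

Barriers from the separated molecules, in electronic energy, in the gas phase, on geometries optimised at B3LYP-D3(BJ)/def2-SVP.

At M06-2X/def2-TZVP this step's barrier is 23.4 kcal/mol, at ωB97M-V/def2-TZVP 21.4 kcal/mol: a move by -2.0 kcal/mol.

Its class, 226 steps computed alike, has a median of -1.9 kcal/mol for that change, with eight of ten from -2.4 kcal/mol to -1.4 kcal/mol: this step lies inside that span.

The barrier at M06-2X/def2-TZVP with the class's median added came within 0.5 kcal/mol of the barrier at ωB97M-V/def2-TZVP in eight of ten or more of these steps: allow for as much on a next step of the class.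

Held against this step: the sum, 21.5 kcal/mol, lies 0.1 kcal/mol from the barrier at ωB97M-V/def2-TZVP, 21.4 kcal/mol: inside the allowance.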